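`O[CH2:1][C:6](=[O:9])[C:5]#[CH:7]`

Three atoms make the ring where bonds form and break: C1, C5 and C6. I read the reactant, `O[CH2:1][C:6](=[O:9])[C:5]#[CH:7]`. C6 is the carbonyl carbon. It holds O9, the hydroxymethyl carbon C1 and the alkyne carbon C5. C5 is triply bonded to C7, which bears a hydrogen.

Now the product, `O[CH2:1][C:5](=[CH-:7])[C:6]#[O+:9]`. C1 sits on C5 there. C6 keeps C5 and O9 and nothing else. So this is a shift of the hydroxymethyl group between two neighbouring carbons. C1-C5 forms. C1-C6 breaks. C5-C6 stays as the base of the triangle. As drawn, C7 takes a formal negative charge and O9 a formal positive one.

What do I want to know? How long are the two sides of the triangle that meet at C1? Which of the two bonds has changed by the greater share? What does the climb cost, and what is the way back worth?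

Bond orders (Wiberg, IAO basis) and IAO charges are ours, at B3LYP-D3(BJ)/def2-SVP on the geometries of the data set of Grambow, Pattanaik and Green, as is any energy named at that level. The saddle point and the energies at B97-D3/def2-mSVP are that set's own: enthalpies in the gas phase, each side as the set optimised it. The set checked that the motion of the imaginary mode fits the bonds that change, and it reports no path followed down from the saddle point.

I take the geometry of the triangle. In the optimised saddle point, C1-C5 at the transition state, 2.11 Å, is shorter than C1-C6, 2.20 Å. For scale I note C1-C6 measuring 1.53 Å in the reactant and C1-C5 measuring 1.52 Å in the product.

Lengths alone do not give me shares of change. I turn to bond orders. The saddle point shows a bond order of 0.31 for C1-C5 at the transition state and a bond order of 0.28 for C1-C6. On how far each has come: C1-C5 stands at 32% of its change in bond order, and C1-C6 stands at 72% of its change in bond order. I commit to that: C1-C6 is further along than C1-C5 at the transition state. Where does this place the saddle point between the two sides? By the mean, on average the two forming and breaking bonds stand at 52% of their change in bond order at the transition state, and the saddle point is central.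

Does the migrating carbon carry charge while it hangs between its two partners? The charges give C1 with a charge of -0.06 e in the reactant and C1 with a charge of -0.02 e at the transition state.

Now the energies. How high is the climb? The calculation finds a barrier above the reactant that comes to 56.4 kcal/mol. How do the two sides compare? Between them stands a reaction energy that comes to 26.8 kcal/mol. What remains is the way back, with a reverse barrier above the product that comes to 29.6 kcal/mol.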